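Which bonds have to be made and broken in `O=[C:9]1[CH2:8][C@@H:3](c2cccc(Cl)c2)[O:2]1>>O=[C:9]=[CH2:8].Clc1cccc([CH:3]=[O:2])c1`? C8-C3 and O2-C9 break.

As drawn, from left to right, this step is a [2+2] cycloreversion of a beta-lactone to a ketene and a carbonyl compound.

What stands on the left? It is one molecule, a beta-lactone with a four-membered ring. In that ring, C9 is the carbonyl carbon, joined to O2 and to C8. C8 is a methylene carbon with two hydrogens. C3 is a stereocentre bearing one hydrogen and a phenyl ring that has a chlorine meta to the point of attachment. O2 links C3 to C9.

What stands on the right? There are two molecules: ketene, whose carbons are C9 and C8, and meta-chlorobenzaldehyde, whose carbonyl group is made up of C3 and O2.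

What is new on the product side? C8-C9 rises to a double bond, and in the ketene it stands beside the carbon-oxygen double bond at C9. C3-O2 rises to a double bond, the carbonyl group of the aldehyde. Both new double bonds join atoms that were neighbours in the ring. The stereocentre at C3 is gone on the right, where C3 bears its hydrogen, its aryl ring and O2.

Electronic energies in the gas phase are used throughout; reaction energies are differences between the separate, relaxed molecules of the two sides; the geometries come from B3LYP-D3(BJ)/def2-SVP and stay the same at both levels.

This step's reaction energy is 22.5 kcal/mol at B3LYP/def2-SVP and 26.8 kcal/mol at B3LYP-D3(BJ)/def2-SVP; that is a shift of +4.3 kcal/mol.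

Within the class, over 167 counted steps, shifts run from +3.8 kcal/mol to +6.6 kcal/mol in eight cases of ten, with a median of +5.4 kcal/mol; among those counted, this step lies inside that span.

On a further step of the class, add 5.4 kcal/mol to its reaction energy at B3LYP/def2-SVP to estimate the one at B3LYP-D3(BJ)/def2-SVP, allowing 1.6 kcal/mol (how far that span reaches from its median); such a margin covers the move from one level to the other and says nothing of the error left at the second.

Applied to this step, the rule turns 22.5 kcal/mol into 27.9 kcal/mol (plus 5.4 kcal/mol); at B3LYP-D3(BJ)/def2-SVP the calculation gives 26.8 kcal/mol, a gap of 1.1 kcal/mol, inside the margin.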